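Student: How does this five-membered ring turn into a three-membered one, and how high is the climb along the way?

Start with what the drawing tells you. The reactant `[H]/N=[C:1]1\[C:5](N)=[CH:4]N[C:9]1=C` is a ring of five atoms: C1, C5, C4, a ring nitrogen and C9. C1 carries an imine nitrogen outside the ring. C5 carries an amino group. C4 holds one hydrogen and is joined to the ring nitrogen. C9 is joined to that same nitrogen and bears a methylene end outside the ring. In the product `C=[C:9]1N[CH:4]1[C:5](N)=[C:1]=N` the ring has three atoms: C9, the nitrogen and C4. Two things must happen for that. C9-C4 forms, and C1-C9 breaks. Within the chain, C1-C5 rises to a double bond and C5-C4 drops to a single bond. The reacting atoms C1, C5, C4 and C9 make up a ring of four atoms at the transition state.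

What would one expect from the structures alone? The forecaster reasoned that a carbon shifting across a chain of three carbons would need the old bond stretched a good way, and it thought that only then could overlap with C4 develop. It therefore expected C1-C9 to change before C9-C4. The forecaster judged that the product should lie above the reactant, and it concluded that the transition state would be late. It expected a single event with no intermediate on the way. The forecaster also guessed a height for the barrier.

Now walk the path. Two conventions are needed. On the energies: barriers are counted from the minimum at the reactant end of the path; unless something else is named they are given in electronic energy, in the gas phase, at B3LYP-D3(BJ)/def2-SVP. On the bonds: by bond order is meant the Wiberg bond order in the IAO basis.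

Look at the two carbon-carbon contacts of C9 near the start of the stretch: at 4% of the stretch of the path in which the bonds change the electronic energy at B3LYP-D3(BJ)/def2-SVP in the gas phase is 47.0 kcal/mol above the minimum at the reactant end of the path, with C9-C4 at 2.01 Å (bond order 0.06), C1-C9 at 1.60 Å (0.93). Keep your eye on the same two distances and go to the other end of the stretch: at 99% of that stretch the energy is 75.7 kcal/mol, with C9-C4 at 1.49 Å (bond order 0.93), C1-C9 at 2.36 Å (0.05).

Where between these two does the top lie? The calculation says that the transition state comes at 59% of the stretch of the path in which the bonds change. For the height of that top the calculation gives a barrier of 96.5 kcal/mol in electronic energy above the minimum at the reactant end of the path at B3LYP-D3(BJ)/def2-SVP in the gas phase. A single-point energy on the same geometries gives a barrier of 95.5 kcal/mol in electronic energy above the minimum at the reactant end of the path at ωB97M-V/def2-TZVP//B3LYP-D3(BJ)/def2-SVP in the gas phase.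

Do the two bonds change one after the other? Here are the two markers the calculation offers: C9-C4 reaches half of its change at 46% of the stretch of the path in which the bonds change, and C1-C9 reaches half of its change at 55% of that stretch.

That leaves the four guesses. On the sequence: the blind forecast that C1-C9 would change before C9-C4 along the path has the numbers leaning against it: they put C9-C4 ahead, though not by enough on every measure for a firm call. On the place of the top: the forecast that the transition state would be late holds: judged by how far the bond changes have come, the transition state is late. On the form of the path: the forecast that the path would run in one stage holds: the path has a single stage. On the height: the blind forecast of 52.0 kcal/mol for the barrier in electronic energy above the minimum at the reactant end of the path at B3LYP-D3(BJ)/def2-SVP in the gas phase came out 44.5 kcal/mol too low.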